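Start with what the forecaster had in front of it: the structures, the bonds that change, the level and the medium. The numbers of the calculation stayed out of its sight. You can share its view, so here is the step as drawn: `COC(=O)c1ccc([C@@H:1]2[CH:9]=[CH:4][CH2:8][S@@:5](=O)[O:2]2)cc1>>COC(=O)c1ccc(/[CH:1]=[CH:9]/[CH:4]=[CH2:8])cc1.O=[S:5]=[O:2]`

As drawn, from left to right, this step is a retro-hetero-Diels-Alder loss of sulfur dioxide from a sultine to a diene.

Read the left side atom by atom. The ring has six atoms: C1, C9, C4, C8, S5 and O2. C1 carries a hydrogen and the aryl ring with its ester group, C9 and C4 share the ring double bond, C8 is a methylene, and S5 carries an oxygen outside the ring. On the right stand an open diene and sulfur dioxide. What has to change? C8-S5 and C1-O2 break. C8-C4 and C9-C1 rise to double bonds, C4-C9 drops to a single bond, and O2-S5 gains double-bond character.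

What can you do with that alone? The forecaster reasoned that both bonds would stretch in one motion. The forecaster judged C1-O2 to be the weaker bond, and it reasoned that the aryl ring at C1 could delocalize whatever character developed there. The forecaster thought that C8-S5 would get no such help at its methylene end. The forecaster reasoned from the usual length of each bond at rest, and it expected C8-S5 to stay the longer of the two at the transition state. It guessed a length for each bond. Next comes the energy. The forecaster reasoned that a small stable molecule leaving would pay for the sigma bonds lost. It concluded that gain and loss would come close to balancing, and that the transition state should be central. It guessed a figure for the barrier as well.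

Now open the calculation. It follows the exo path, and at the transition state the reacting atoms form a ring of six atoms. Where do the two breaking bonds stand there? Begin with C8-S5. The path takes it from a C8-S5 distance of 1.85 Å at the reactant end of the path to a C8-S5 distance of 2.18 Å at the transition state. The forecast of 2.35 Å for C8-S5 came out 0.17 Å too long.

Now turn to C1-O2, the carbon-oxygen bond at the benzylic position. Here the path runs from a C1-O2 distance of 1.44 Å at the reactant end of the path to a C1-O2 distance of 1.97 Å at the transition state. The forecast of 2.10 Å for C1-O2 came out 0.13 Å too long, which counts as a hit.

Lengths are one measure, so how far has each bond come in electronic terms? The charges are IAO charges and the bond orders are of Wiberg's kind, in the IAO basis, at B3LYP-D3(BJ)/def2-SVP. The breaking pair shows C8-S5 with a bond order of 0.50 at the transition state and C1-O2 with a bond order of 0.39. Along the carbon chain stand C8-C4 with a bond order of 1.31, C9-C1 with a bond order of 1.29 and C4-C9 with a bond order of 1.54. On the sulfur side you find O2-S5 with a bond order of 1.08. The oxygen O2 carries O2 with a charge of -0.57 e at the reactant end of the path and then O2 with a charge of -0.68 e at the transition state.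

What motion carries the molecule across the saddle? The optimised structure has a single imaginary frequency of 341i cm-1. In that mode, C8-S5 makes up 30% of the stretching of the two breaking bonds in the imaginary mode, and C1-O2 makes up 70% of the stretching of the two breaking bonds in the imaginary mode. Now put the bond orders on a common scale. C8-S5 stands at 44% of its change in bond order at the transition state, and C1-O2 stands at 59% of its change in bond order. On average the two breaking bonds stand at 51% of their change in bond order. So what does the transition state look like as a whole? The blind forecast that the transition state would be central holds: this is a central transition state.

That leaves the height of the climb, the question you have been waiting for. The level is ωB97M-V/def2-TZVP//B3LYP-D3(BJ)/def2-SVP in the gas phase and the energies are given in electronic energy, unless something else is named; a barrier is counted from the minimum at the reactant end of the path. The step faces a barrier of 21.3 kcal/mol in electronic energy above the minimum at the reactant end of the path at ωB97M-V/def2-TZVP//B3LYP-D3(BJ)/def2-SVP in the gas phase. The blind forecast of 28.0 kcal/mol for the barrier in electronic energy above the minimum at the reactant end of the path at ωB97M-V/def2-TZVP//B3LYP-D3(BJ)/def2-SVP in the gas phase came out 6.7 kcal/mol too high.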